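Reacting atoms and what sits on them, straight from the drawing: `CC(=O)[N-:1][N+:9](C)=[CH2:2].C[C:8]#[C:7]Br>>CC(=O)[N:1]1[N:9](C)[CH2:2][C:7](Br)=[C:8]1C`. As drawn, from left to right, this step is a 1,3-dipolar cycloaddition of an azomethine imine to an alkyne.

Left side, first molecule, `[CH2:2]=[N+:9](C)[N-:1]C(C)=O`, an open chain: N1 carries the acetyl group and the formal negative charge. Right next to it, N9 carries a methyl group and the formal positive charge, and N9 is double-bonded to C2, a methylene end with two hydrogens. Second molecule, `C[C:8]#[C:7]Br`, is a small alkyne: a bromine on C7, a methyl group on C8, and a triple bond between those two carbons.

Right side: one molecule, `CC(=O)[N:1]1[C:8](C)=[C:7](Br)[CH2:2][N:9]1C`, with a five-membered ring. All the atoms of both starting molecules are in it, and the drawing has no by-product. Two bonds form. C2-C7 joins the methylene end to the bromine-bearing alkyne carbon. N1-C8 joins the acetyl-bearing nitrogen to the methyl-bearing alkyne carbon. Read round, the ring runs N1, N9, C2, C7, C8 and back to N1.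

No bond breaks outright as drawn; what is gone is bond multiplicity. C2-N9 drops to a single bond. C7-C8, triple on the left, is drawn as a double bond on the right. N1 and N9 carry no formal charge in the ring.

In this class two molecules become one; everything here is at B3LYP-D3(BJ)/def2-SVP in the gas phase, the geometries and harmonic frequencies too; each reaction energy is the difference between the separate, relaxed molecules of the two sides: what the product side has, less what the reactant side has. The correction of this step is +4.0 kcal/mol: its reaction energy is -69.1 kcal/mol in electronic energy and -65.1 kcal/mol with zero-point energy. The correction is a change in zero-point energy, the energy that every vibration keeps even at absolute zero: one molecule made from two has more vibrations than the two had together. Leaving the class aside and counting all 22,029 computed steps in which two molecules become one, none larger than 28 non-hydrogen atoms, the corrections centre on a median of +4.5 kcal/mol, with four in five between +3.4 kcal/mol and +5.6 kcal/mol; for a step whose class is not counted, that gives: electronic reaction energy plus 4.5 kcal/mol, margin 1.1 kcal/mol. That margin comes from the classes counted, most of them cycloadditions, and holds less often outside them. For the 137 steps counted in this class alone the correction has a median of +4.4 kcal/mol and spans +4.0 kcal/mol to +4.7 kcal/mol in four cases of five; this step lies at the lower end of that range. The reaction energy with zero-point energy of a further step of this class is estimated by its electronic reaction energy plus 4.4 kcal/mol, the margin being 0.4 kcal/mol, that range's farthest reach from its median; neither margin says how accurate a reaction energy is at this level: each measures the spread of the correction. Worked on this step, the rule by the count of molecules gives -64.6 kcal/mol; computed: -65.1 kcal/mol; 0.5 kcal/mol apart, inside the count's margin of 1.1 kcal/mol. The class's rule yields -69.1 kcal/mol plus 4.4 kcal/mol, that is -64.7 kcal/mol, and leaves 0.4 kcal/mol to the computed -65.1 kcal/mol: inside the class's margin of 0.4 kcal/mol; of the two the class's rule lands nearer.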